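`CO[C:6]1=[CH:5][CH:4]=[CH:8][CH2:10][S:3](=O)(=O)[CH2:9]1>>CO[C:6](/[CH:5]=[CH:4]\[CH:8]=[CH2:10])=[CH2:9].O=[S:3]=O`

`O=[S:3]1(=O)[CH2:10][CH:8]=[CH:4][CH:5]=[C:6](Cl)[CH2:9]1>>O=[S:3]=O.Cl[C:6](/[CH:5]=[CH:4]\[CH:8]=[CH2:10])=[CH2:9]`

Read from left to right, both reactions drawn here are of one class: each is a cheletropic loss of sulfur dioxide from a 2,7-dihydrothiepine 1,1-dioxide to a hexa-1,3,5-triene whose middle double bond is cis along the chain.

The single change between the two structures is the group on C6: a methoxy group in the methoxy member, a chlorine atom in the chloro member. Each reactant is a seven-membered ring holding one sulfur atom and two carbon-carbon double bonds. Reading round the ring, for both members: S3, carrying its two oxygens; the methylene C10; C8 and C4, joined by a double bond; C5 and C6, joined by a double bond; then the methylene C9, bonded back to S3. Two bonds break in both reactions, C10-S3 and C9-S3, and no bond forms between atoms that were unbonded. Along the carbon chain, C10-C8, C4-C5 and C6-C9 each rise to a double bond, while C8-C4 and C5-C6 each drop to a single bond. Note for later: C6 is in neither breaking bond, but it sits right next to C9, one of the two carbons that lose their bond to S3, and it is an end of both C6-C9 and C5-C6. The products are sulfur dioxide and an open chain of six carbons with C9 and C10 as its methylene ends, the group staying on C6.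

Both members' barriers are counted from the reactant at its lowest located minimum; the numbers compared are electronic energies in the gas phase; no structure is optimised anew for either level: the geometries are those of B3LYP-D3(BJ)/def2-SVP; gaps of 1.0 kcal/mol or less are left uncalled.

For the methoxy member the barrier at B3LYP-D3(BJ)/def2-SVP is 17.4 kcal/mol, for the chloro member it is 19.6 kcal/mol; the methoxy member's is the lower by 2.2 kcal/mol.

At ωB97M-V/def2-TZVP, the methoxy member has a barrier of 34.6 kcal/mol and the chloro member one of 36.2 kcal/mol; the methoxy member's is the lower by 1.6 kcal/mol.

With the change of level the methoxy member's barrier moves by +17.2 kcal/mol and the chloro member's by +16.6 kcal/mol; the gap, the chloro member's barrier less the methoxy member's, goes from +2.2 kcal/mol to +1.6 kcal/mol: a move of 0.6 kcal/mol.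

Taking the counted pairs of the class together, 128 pairs of 92 reactions, the median size of a barrier's move is 17.0 kcal/mol, that of a gap's move 0.4 kcal/mol; 0.6 kcal/mol or less is the move of eight gaps in ten; 67 of the pairs have a gap that is called at B3LYP-D3(BJ)/def2-SVP: at ωB97M-V/def2-TZVP the order is kept in 59 of these, turned round in none and too close to call in 8; this pair is among those counted.

With a further pair of the class in view, what the gap is at B3LYP-D3(BJ)/def2-SVP serves as the estimate at ωB97M-V/def2-TZVP, and eight of ten stay within 0.6 kcal/mol of that; the barriers themselves move at least twice as far: 17.0 kcal/mol in the median against 0.4 kcal/mol; these numbers leave aside how near either level comes to the truth.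

With 0.6 kcal/mol, the move of this pair's gap lies within the allowance of 0.6 kcal/mol; and the order stands: the lower barrier is the methoxy member's at B3LYP-D3(BJ)/def2-SVP and at ωB97M-V/def2-TZVP.

How often such an estimate holds was counted on some computed cases of the class; for further cases it may hold less often.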